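Take a look at the two molecules on the board: today's case starts from this one pair and then splits in two. One of them is `CC(=O)/[CH:4]=[N+:6](/C)[O-:7]`. What do you see? C4 carries an acetyl group and a hydrogen and is double-bonded to N6. N6 carries a methyl group and a positive formal charge, and O7 sits on N6 with a negative formal charge. Its partner is `FC(F)C[C:2]#[CH:8]`, with a triple bond between C2 and C8. C8 carries a hydrogen, and C2 carries a two-carbon chain that ends in two fluorine atoms.

Which atoms can join? One molecule offers two ends, C4 and O7, and the triple bond offers two ends, C2 and C8. That leaves two ways to pair them. One way is the substituted carbon at oxygen path, `CC(=O)/[CH:4]=[N+:6](/C)[O-:7].FC(F)C[C:2]#[CH:8]>>CC(=O)[C@H:4]1[N:6](C)[O:7][C:2](CC(F)F)=[CH:8]1`: C4-C8 forms and O7-C2 forms, placing the substituted carbon C2 on O7. The other way is the substituted carbon at carbon path, `CC(=O)/[CH:4]=[N+:6](/C)[O-:7].FC(F)C[C:2]#[CH:8]>>CC(=O)[C@@H:4]1[N:6](C)[O:7][CH:8]=[C:2]1CC(F)F`: C4-C2 forms and O7-C8 forms, placing C2 on C4. What do the two share? Each product holds a five-membered ring of C4, N6, O7, C2 and C8. In each, C4-N6 drops to a single bond, and C2 and C8 stay joined by a double bond.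

What is open, then? How far have the new bonds come at each transition state? How high is each barrier? And what differs in the charges at the two transition states?

A note on vocabulary: the bond orders are of Wiberg's kind, in the IAO basis and the charges are IAO charges, at B3LYP-D3(BJ)/def2-SVP. On each path the reacting atoms form a ring of five atoms at the transition state, and the carbonyl group on C4 is s-trans. Now follow the substituted carbon at oxygen path up to its saddle point. How far have its new bonds come? C4-C8 stands at 36% of its change in bond order at the transition state of the substituted carbon at oxygen path, and O7-C2 stands at 28% of its change in bond order. Turn to the substituted carbon at carbon path, with its own pair of new bonds. C4-C2 stands at 33% of its change in bond order at the transition state of the substituted carbon at carbon path, and O7-C8 stands at 34% of its change in bond order.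

Now for the energies, and a word on how they are counted: the level is ωB97M-V/def2-TZVP//B3LYP-D3(BJ)/def2-SVP in the gas phase, the energies are given in electronic energy and a barrier is counted from the separated molecules, unless something else is named. How high are the two barriers? From the substituted carbon at carbon path to the substituted carbon at oxygen path the barrier in electronic energy above the separated molecules at ωB97M-V/def2-TZVP//B3LYP-D3(BJ)/def2-SVP in the gas phase goes down by 1.4 kcal/mol, from 11.0 kcal/mol to 9.6 kcal/mol. What does that mean for the two paths? The substituted carbon at oxygen path is favoured over the substituted carbon at carbon path, of the paths computed. And at the level used for the geometries? The barrier in electronic energy above the separated molecules at B3LYP-D3(BJ)/def2-SVP in the gas phase on the substituted carbon at carbon path, 6.1 kcal/mol, is higher than that on the substituted carbon at oxygen path, 5.0 kcal/mol. What about the two products, once the rings are closed? The reaction energy in electronic energy between the separate, relaxed molecules of the two sides at ωB97M-V/def2-TZVP//B3LYP-D3(BJ)/def2-SVP in the gas phase on the substituted carbon at carbon path, -50.3 kcal/mol, is higher than that on the substituted carbon at oxygen path, -52.2 kcal/mol.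

Let us set the two transition states side by side, one question at a time. Where on the path do they stand? The transition state is early in both paths. How do the two new bonds of the substituted carbon at carbon path compare? At the transition state of the substituted carbon at carbon path, O7-C8 and C4-C2 are about equally far along.

Next come the charges, and you can start at the two carbons of the former triple bond. The calculation shows a charge of -0.25 e on C8 at the transition state of the substituted carbon at oxygen path and a charge of 0.02 e on C2. Beside these stand a charge of -0.08 e on C2 at the transition state of the substituted carbon at carbon path and a charge of -0.15 e on C8. Where does C4 stand? The charge on C4 at the transition state of the substituted carbon at carbon path, -0.09 e, and that at the transition state of the substituted carbon at oxygen path, -0.07 e, are about the same. And O7, the atom with the negative formal charge in the starting structure? The charge on O7 at the transition state of the substituted carbon at oxygen path, -0.45 e, is more negative than that at the transition state of the substituted carbon at carbon path, -0.40 e. Does the charge on O7 go along with the barrier here?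

In this pair the lower barrier in electronic energy above the separated molecules at ωB97M-V/def2-TZVP//B3LYP-D3(BJ)/def2-SVP in the gas phase goes with the more negative charge on O7 at the transition state.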